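`C[SiH:7](C)[O:1]/[CH:5]=[CH:3]\[CH:6]=[N:2]\c1ccccc1>>C[SiH:7](C)[N:2](c1ccccc1)/[CH:6]=[CH:3]\[CH:5]=[O:1]`

`C/[N:2]=[CH:6]/[CH:3]=[CH:5]\[O:1][SiH:7](C)C>>C[N:2](/[CH:6]=[CH:3]\[CH:5]=[O:1])[SiH:7](C)C`

One class holds both reactions shown: taken from left to right as drawn, either one is a 1,5-shift of a silyl group from oxygen to nitrogen.

The phenyl member and the methyl member share one chain of five atoms, O1, C5, C3, C6 and N2, and one silyl group, with Si7 carrying two methyl groups and a hydrogen. On the left-hand side of each reaction stands an open-chain silyl enol ether with Si7 on O1 and an imine at the other end of the chain, where N2 is the terminal atom. On the right-hand side stands a silyl enamine with Si7 on N2 and an aldehyde at the other end of the chain, where O1 is the terminal atom. The right-hand side has the new bond N2-Si7, and O1-Si7 is lost. C6-C3 rises to a double bond, and so does C5-O1. N2-C6 drops to a single bond, as does C3-C5. The one group that is changed is the group on N2: a phenyl ring in the phenyl member, a methyl group in the methyl member. On both sides this group stands directly on N2, an atom whose bonds change. On the left-hand side it lies at the opposite end of the chain from Si7, and on the right-hand side it shares N2 with Si7.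

Reaction energies are ranked with their signs, the more negative being the lower, and not ranked at 1.0 kcal/mol or less apart; a reaction energy is, for both members, the difference between the reactant and the product, each at its lowest located minimum, left-hand side subtracted from right-hand side; reactants and products keep the structures optimised at B3LYP-D3(BJ)/def2-SVP, where their harmonic frequencies are computed as well; the level B3LYP-D3(BJ)/def2-SVP and the gas phase are common to the four reaction energies; in the free energies the temperature is 298.15 K and each molecule is an ideal gas at 1 atm. For the reaction energy in electronic energy the calculation returns 1.7 kcal/mol for the phenyl member and -0.8 kcal/mol for the methyl member; the difference comes to 2.5 kcal/mol, and the lower value belongs to the methyl member. Taken in free energy, the reaction energy is 3.0 kcal/mol in the phenyl member's case and 0.7 kcal/mol in the methyl member's; the two differ by 2.3 kcal/mol, with the methyl member the lower. The difference, the methyl member's reaction energy less the phenyl member's, is what a formal exchange would cost or give: the methyl member's reaction forwards together with the phenyl member's backwards. The shifts from electronic energy to free energy are +1.3 kcal/mol (the phenyl member) and +1.5 kcal/mol (the methyl member); the difference was -2.5 kcal/mol and becomes -2.3 kcal/mol: a change of 0.2 kcal/mol. From 35 reactions of this class 32 pairs were formed and counted: the median shift of a reaction energy is 1.3 kcal/mol in size, the median change of a difference 0.2 kcal/mol; eight in ten differences change by 0.6 kcal/mol or less; 20 pairs can be ranked in electronic energy, and in free energy the ranking is unchanged in 17, reversed in none and lost, as too close, in 3; this pair was itself counted for the class. Looking ahead to the next pair of this class, carry the difference in electronic energy over unchanged; eight times out of ten the difference in free energy lies within 0.6 kcal/mol of that; of the 20 ranked pairs the ranking survives in 17; for a single reaction energy the median shift is 1.3 kcal/mol: at least twice a difference's 0.2 kcal/mol; the 0.6 kcal/mol reflects how the differences scatter, not how accurate the harmonic treatment is. Held against that rule, this pair's difference changes by 0.2 kcal/mol, within the rule's 0.6 kcal/mol; the ranking is the same both times: the methyl member lies lower in electronic energy and in free energy.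

How often such an estimate holds was counted on some computed cases of the class; for further cases it may hold less often.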